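Picture the forecaster looking at the two drawn molecules. The forecaster thought at once of a single event in which an oxygen atom would pass from the peracid to the vinyl group. It reasoned that the alkene would attack the outer peroxide oxygen, and that the proton would move across to the carbonyl oxygen as the oxygen-oxygen bond gives way. The forecaster argued that the trifluoromethyl group would pull electrons away and should make that outer oxygen hungrier for electrons. The forecaster also assumed that the thiophene ring would feed electron density into the vinyl group. Both effects, it reasoned, should ease the climb out of the complex of the two molecules. With two partners thus primed, the forecaster expected the saddle point to look like the reactants. The proton, it thought, would still sit on its original oxygen with a slight stretch, and its distance to the carbonyl oxygen was expected to stay long.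

Now read the structures yourself before any number comes. You need names, and partner A is `[CH2:5]=[CH:10]c1ccsc1`, which bears C5 and C10, and partner B is `[O:6]=[C:4]([O:2][OH:3])C(F)(F)F`, which bears O2, O3, C4, O6 and H3. Which bonds must change? C5-O3 forms and C10-O3 forms, and these two close the three-membered ring of the product `c1cc([C@H:10]2[CH2:5][O:3]2)cs1`. H3-O6 forms too. O3-H3 breaks and O3-O2 breaks, which leaves `O=C(O)C(F)(F)F` as the second product.

Where is the proton at the saddle point? The optimised structure has O3-H3 at 0.99 Å at the transition state, beside O3-H3 at 0.99 Å at the reactant end of the path. The blind forecast of 1.01 Å for O3-H3 at the transition state came out 0.02 Å too long, which counts as a hit. And how close has H3 come to its new oxygen? On that side you find H3-O6 at 1.79 Å, to be set against H3-O6 at 1.01 Å at the product end of the path. On this second distance, the blind forecast of 1.60 Å for H3-O6 at the transition state came out 0.19 Å too short.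

What of the oxygen being handed over? In the calculation C10-O3 at the transition state, 2.39 Å, is longer than C5-O3, 2.04 Å. The peroxide link shows O3-O2 at 1.78 Å at the transition state, against O3-O2 at 1.43 Å at the reactant end of the path.

Lengths tell you where the atoms are; how far has each bond changed? A word on the measures used: the charges are IAO charges and the bond orders are of Wiberg's kind, in the IAO basis, at B3LYP-D3(BJ)/def2-SVP. Among the breaking bonds, O3-O2 has made 43% of its change in bond order at the transition state, while O3-H3 has made 4% of its change in bond order. Among the forming bonds, C5-O3 has made 33% of its change in bond order and C10-O3 has made 15% of its change in bond order. For the proton's new bond, H3-O6 has made 13% of its change in bond order. Over the whole set, the several forming and breaking bonds have made 22% of their change in bond order on average. That brings you to the look of the saddle point: the blind forecast that the transition state would be early holds: the saddle point is early.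

How does the path run on from there? The path runs in two stages through a single transition state, with no minimum between them. As for the sequence, along the path O3-H3 lags behind O3-O2, and along the path H3-O6 and O3-H3 change together.

Does charge pass between the molecules on the way? The computed answer is that partner A has given up 0.32 e of charge at the transition state.

Only the height of the climb is left. You need the convention before any energy: what follows is free energy (low modes after Grimme, 1 atm) at B3LYP-D3(BJ)/def2-TZVP on geometries from B3LYP-D3(BJ)/def2-SVP in the gas phase wherever nothing else is named, with each barrier counted from the complex of the two partners. What does bending each molecule cost? The 1.4 kcal/mol of electronic energy to distort partner A, the 20.8 kcal/mol of electronic energy to distort partner B and the electronic interaction energy of -16.5 kcal/mol between them add up to the barrier of 5.7 kcal/mol in electronic energy above the separated molecules at B3LYP-D3(BJ)/def2-SVP in the gas phase. From the complex, the calculation finds a barrier in free energy (low modes after Grimme, 1 atm) above the complex of the two partners at B3LYP-D3(BJ)/def2-TZVP//B3LYP-D3(BJ)/def2-SVP in the gas phase that comes to 11.6 kcal/mol. The blind forecast of 11.0 kcal/mol for the barrier in free energy (low modes after Grimme, 1 atm) above the complex of the two partners at B3LYP-D3(BJ)/def2-TZVP//B3LYP-D3(BJ)/def2-SVP in the gas phase came out 0.6 kcal/mol too low, which counts as a hit.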